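Look at what sits on the reacting atoms in `C[N:3]([SiH3:2])[C:6](CC#N)=[O:9]>>C/[N:3]=[C:6](\CC#N)[O:9][SiH3:2]`. The step drawn here, read from left to right, is a 1,3-shift of a silyl group from nitrogen to oxygen. What sits on N3? A methyl group, the silyl group with its three hydrogens on Si2, and the carbonyl carbon C6. And on C6? O9, doubly bonded, and a methylene carbon that carries a cyano group. What molecule is that on the left? An amide with silicon on its nitrogen. And on the right? A silyl imidate, in which O9 carries the silyl group. Which bonds are new, and which are gone? Si2-O9 forms, and Si2-N3 breaks. N3-C6 rises to a double bond, and C6-O9 drops to a single bond. One set of geometries, optimised at B3LYP-D3(BJ)/def2-SVP, serves both levels; electronic energies in the gas phase are used throughout; by reaction energy is meant the difference between the reactant and the product, each at its lowest located minimum. At B3LYP-D3(BJ)/def2-SVP this step's reaction energy is 6.3 kcal/mol; at B3LYP-D3(BJ)/def2-TZVP it is 4.5 kcal/mol: the reaction energy shifts by -1.8 kcal/mol. Among the 198 steps counted for this class, the shift has a median of -1.7 kcal/mol, eight of ten from -2.3 kcal/mol to -1.5 kcal/mol; this step is among those counted and lies inside that span. For a further step in this class, the estimate of the reaction energy at B3LYP-D3(BJ)/def2-TZVP is the value at B3LYP-D3(BJ)/def2-SVP less 1.7 kcal/mol; 0.6 kcal/mol is the margin, that span's farthest reach from its median; the margin tells how well the one level can stand in for the other in this class, not how accurate either is. For this step the rule yields 6.3 kcal/mol less 1.7 kcal/mol, that is 4.6 kcal/mol; at B3LYP-D3(BJ)/def2-TZVP the calculation gives 4.5 kcal/mol; the difference, 0.1 kcal/mol, is inside the margin.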